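`Cl[C:5]([CH:2]=[C:6]=[O:8])=[O:9].CC[CH:7]=[O:4]>>CC[C@H:7]1[O:9][C:5](Cl)=[CH:2][C:6](=[O:8])[O:4]1`

`Cl[C:5]([CH:2]=[C:6]=[O:8])=[O:9].[CH2:7]=[O:4]>>Cl[C:5]1=[CH:2][C:6](=[O:8])[O:4][CH2:7][O:9]1`

Taken from left to right as drawn, the one reaction is a [4+2] cycloaddition of an alpha-oxoketene with a carbonyl compound to a 1,3-dioxin-4-one and so is the other.

The left-hand side of both reactions holds the same alpha-oxoketene: C6 carries O8 by a double bond and C2 by a double bond, and C2 is joined to C5, the carbon that bears chlorine and the doubly bonded O9. Its partner is a carbonyl compound with a double bond between C7 and O4. In the ethyl member that partner is propanal; in the hydrogen member it is formaldehyde. The right-hand side of each member is one molecule, a six-membered ring. That ring runs through C7, O9, C5, C2, C6 and O4, and O8 lies outside it on C6. Two bonds form in both reactions: O9-C7 is a new bond and C6-O4 is a new bond. No bond between two atoms of the left-hand side is gone. C5-C2 rises to a double bond. O9-C5 drops to a single bond, C2-C6 drops to a single bond, and C7-O4 drops to a single bond. The one group that is changed stands on C7: an ethyl group in the ethyl member, a hydrogen atom in the hydrogen member. It sits directly on C7, an atom whose bonds change, on both sides: on the carbonyl carbon on the left, and on the ring carbon between O4 and O9 on the right.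

Structures are not part of the comparison: reactants and products are the gas-phase ones in both media; what is compared throughout is the electronic reaction energy at B3LYP-D3(BJ)/def2-SVP; lower means more negative or less positive, and a lower member is named only where the two differ by more than 1.0 kcal/mol; right-hand side less left-hand side, taken between the separate, relaxed molecules of the two sides: that is either member's reaction energy. In the gas phase the reaction energy of the ethyl member is -22.2 kcal/mol and that of the hydrogen member -24.5 kcal/mol: the hydrogen member is lower in reaction energy by 2.3 kcal/mol. The ethyl member's reaction energy in a conductor-like polarizable continuum model of acetonitrile amounts to -20.3 kcal/mol, the hydrogen member's to -23.7 kcal/mol, so that the hydrogen member lies 3.4 kcal/mol lower. The hydrogen member's reaction energy less the ethyl member's equals the energy of an exchange on paper, in which the hydrogen member's reaction runs forwards and the ethyl member's backwards. The step from the gas phase to the conductor-like model of acetonitrile changes the reaction energy of the ethyl member by +1.9 kcal/mol and that of the hydrogen member by +0.8 kcal/mol: the difference goes from -2.3 kcal/mol to -3.4 kcal/mol, a change of 1.1 kcal/mol. In this class, where 824 pairs of 468 reactions are counted, signs aside, the median is 1.7 kcal/mol for a reaction energy's shift and 0.5 kcal/mol for a difference's change, and 1.1 kcal/mol bounds the change in eight pairs out of ten; a lower member can be named in the gas phase in 551 pairs: in the conductor-like model of acetonitrile the same member is lower in 502, the other in 1, and the call is too close in 48; this pair was itself counted. On a further pair from this class, the difference in the conductor-like model of acetonitrile can be put equal to the one in the gas phase, a rule that is off by 1.1 kcal/mol or less eight times out of ten; the ranking is kept in 502 of 551 ranked pairs; for a single reaction energy the median shift is 1.7 kcal/mol, two times the difference's 0.5 kcal/mol or more; whether the continuum model is right in itself, these counts do not say. This pair: a change of 1.1 kcal/mol in the difference, within the 1.1 kcal/mol that covers eight pairs in ten; in the gas phase as in the conductor-like model of acetonitrile, the lower reaction energy belongs to the hydrogen member.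

How often such an estimate holds was counted on some computed cases of the class; for further cases it may hold less often.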